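The ring of `C[c:7]1[n:10][n:11][cH:8][n:9][n:2]1` holds six atoms, four of them nitrogen. C7 bears a methyl group and lies between N2 and N10, while C8 bears a hydrogen atom and lies between N9 and N11. In `[CH2:6]=[CH:4]CC(C)C` the double bond joins C4 and C6: C4 carries a branched alkyl chain, and C6 is a methylene end. The step as drawn is `C[c:7]1[n:10][n:11][cH:8][n:9][n:2]1.CC(C)C[CH:4]=[CH2:6]>>CC(C)C[C@H:4]1[C@@:7]2(C)[N:10]=[N:11][C@H:8]([N:9]=[N:2]2)[CH2:6]1`. The step drawn here, read from left to right, is a Diels-Alder reaction of an azine with an alkene. C7-C4 and C8-C6 form as new bonds, so C4-C6 drops to a single bond, and N2-N9 and N10-N11 each rise to a double bond. C4 and C6 then bridge the ring carbons C7 and C8, and C7 keeps its methyl group.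

From these structures the forecaster reasoned that both new bonds would form in one stage, with no intermediate. The forecaster judged that an alkene with only an alkyl substituent would be a poor partner, and it reasoned that the partial loss of the ring's stabilization should add to the barrier. The forecaster reasoned that the unsubstituted C8 should meet the unsubstituted C6 more easily than the substituted C7 would meet the substituted C4. It expected C8-C6 to change before C7-C4. The forecaster judged that the transition state would be central.

Unless something else is named, an energy here is an electronic energy at B3LYP-D3(BJ)/def2-SVP in the gas phase, and a barrier is counted from the complex of the two partners. The bond orders are of Wiberg's kind, in the IAO basis. C7-C4 and C8-C6 are the bonds to look at on the climb: at 25% of the stretch of the path in which the bonds change the electronic energy at B3LYP-D3(BJ)/def2-SVP in the gas phase is 10.8 kcal/mol above the complex of the two partners, with C7-C4 at 2.50 Å (bond order 0.11), C8-C6 at 2.38 Å (0.14). Where does the transition state lie? The transition state comes at 52% of the stretch of the path in which the bonds change. The climb to this saddle point comes out as a 17.7 kcal/mol barrier in electronic energy above the complex of the two partners at ωB97M-V/def2-TZVP//B3LYP-D3(BJ)/def2-SVP in the gas phase. Beside that figure stands a 15.4 kcal/mol barrier in electronic energy above the complex of the two partners at B3LYP-D3(BJ)/def2-SVP in the gas phase. The blind forecast of 24.0 kcal/mol for the barrier in electronic energy above the complex of the two partners at B3LYP-D3(BJ)/def2-SVP in the gas phase came out 8.6 kcal/mol too high. On the position of this saddle point, the blind forecast that the transition state would be central does not hold: judged by how far the bond changes have come at the transition state, 39% on average (under 40% early, over 60% late), the transition state is early; the per cent of the stretch says where it lies on the way, which is another measure. Now the profile as a whole. The blind forecast that the path would run in one stage holds: the path runs in one stage. Do C7-C4 and C8-C6 change together or one after the other? C8-C6 is half changed at 57% of the stretch of the path in which the bonds change, and C7-C4 is half changed at 64% of that stretch. The blind forecast that C8-C6 would change before C7-C4 along the path has the numbers leaning its way: they put C8-C6 ahead, though not by enough on every measure for a firm call. Once more the atoms to look at are C7, C4, C8 and C6: at 77% of the stretch of the path in which the bonds change the electronic energy at B3LYP-D3(BJ)/def2-SVP in the gas phase is 5.9 kcal/mol above the complex of the two partners, with C7-C4 at 2.01 Å (bond order 0.63), C8-C6 at 1.76 Å (0.77). The point at 77% of that stretch is not the path's end: its energy stands 22.3 kcal/mol above the minimum at the product end of the path. The step has a reaction energy of -16.4 kcal/mol in electronic energy between the minima at the two ends of the path at B3LYP-D3(BJ)/def2-SVP in the gas phase. On the same geometries the more reliable ωB97M-V/def2-TZVP gives this step a reaction energy of -21.6 kcal/mol.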